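Which bonds have to be made and broken in `C[C:8](=[S:6])[O:9][c:5]1cccc(C2CCC2)c1>>C[C:8]([S:6][c:5]1cccc(C2CCC2)c1)=[O:9]`? C5-S6 has to be made, and C5-O9 has to be broken. The step drawn here, read from left to right, is a 1,3 shift of an aryl group from oxygen to sulfur in O-aryl thiono compounds. What do you have on the left? Start at C8, which carries a methyl group, a double bond to S6 and a single bond to O9. S6 bears nothing but that double bond to C8. O9 is the bridge between C8 and the benzene ring, which it joins at C5. And what sits at C5? It is a ring carbon with two ring neighbours, each carrying a hydrogen. Where, then, is the substituent on the ring? A cyclobutyl group stands meta to C5. No atom on either side carries a formal charge. What is new on the right, in `C[C:8](=[O:9])[S:6][c:5]1cccc(C2CCC2)c1`? S6 now bridges C8 and C5, and O9 is bound to C8 alone. C8-S6 drops to a single bond, and O9-C8 rises to a double bond. The product is a thioester, with the aromatic ring on S6. Measured from the reactant at its lowest located minimum, the two barriers share one level, B3LYP-D3(BJ)/def2-SVP, which also gave geometries and harmonic frequencies; the gas counts as ideal, 1 atm, 298.15 K; in this class one molecule passes through the saddle point. A free energy of activation holds more than the electronic barrier: the changes in zero-point energy and thermal enthalpy, and the entropy change times minus the temperature. In free energy the barrier of this step reads 40.9 kcal/mol, in electronic energy 42.3 kcal/mol: they differ by the correction, -1.4 kcal/mol. -1.1 kcal/mol is the median correction over 253 of the class's steps, and -1.8 kcal/mol to -0.4 kcal/mol holds four in five of them; the step told here lies inside that range. To estimate a further step of this class, take 1.1 kcal/mol off its electronic barrier and expect to be within 0.7 kcal/mol, as for at least four in five counted steps. Applied here the rule yields 41.2 kcal/mol, the calculation 40.9 kcal/mol; that leaves 0.3 kcal/mol, which is inside the margin.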